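Take the reaction as drawn and read its structures with me: `O=C(N[C@@H]1CCCC[C@@H]1[N:3](C)Cc1c2c(cccc2)[nH]c1)c1ccc(F)cc1.[CH2:6](C=C)[Br:8]>>C=C[CH2:6][N@@+:3](C)(Cc1c[nH]c2ccccc12)[C@H]1CCCC[C@H]1NC(=O)c1ccc(F)cc1.[Br-:8]`. On N3 you find a methyl group, a methylene group joined to an indole, and a ring carbon. That ring is a cyclohexane, and the ring carbon next door carries an amide nitrogen with a fluorobenzoyl group. On C6 you find a vinyl group and Br8. Which bonds change? N3-C6 forms and C6-Br8 breaks. In the product N3 bears a positive formal charge and Br8 stands alone as bromide. The change drawn is a halide displacement at carbon by a tertiary amine.

So how high is the barrier of this step? Is that one number or several? What becomes of it when you change the kind of energy, and what becomes of it when you change the place you count from? You need terms for a first number: gas-phase electronic energy is meant, counted from the isolated molecules, unless noted. The geometries and energies stem from OrbMol v2 (a neural network potential).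

Begin with the bare electronic energy. The saddle point of this step carries a 20.9 kcal/mol barrier, in electronic energy, above the separated molecules. The barrier is that of one starting conformer.

Now go to free energy, with its low modes after Grimme. What does that treatment do? It places each vibration between an oscillator and a free rotor, the softer the vibration the closer to the rotor. And the effect on this step? On the scale of free energy (298 K and 1 atm, low modes treated after Grimme), the barrier counted from the separated molecules stands 15.2 kcal/mol higher than in electronic energy. The saddle point now carries a 36.1 kcal/mol barrier, in free energy, above the isolated molecules.

Next question: from where do you count? Two partners give you two answers. Counting from the complex of both partners instead of the separated molecules puts 6.0 kcal/mol on the electronic barrier. The count from there gives a 26.9 kcal/mol barrier, in electronic energy, above the complex of the two partners. Beside it stands a 29.2 kcal/mol barrier, in free energy, above the partners' complex. The potential approximates ωB97M-V in def2-TZVPD.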